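Start with what the forecaster could see, and what it could not. It saw the two drawn molecules, the product, the bonds that change and the method that was to be used. It saw no energy, no distance and no bond order. You are in the same position for the next few minutes, so look at the drawing with me: `C[C:1](C)=[NH:2].C#[C:5][NH:7]C>>C#[C:5][NH:2][C:1](C)(C)[NH:7]C`.

Who is who? Partner A is `C[C:1](C)=[NH:2]`, which bears C1 and N2, and partner B is `C#[C:5][NH:7]C`, which bears C5 and N7. C1 carries two methyl groups and is drawn with a double bond to N2. C5 is one end of a triple bond, and N7 carries a methyl group. In the product N7 has left C5 and sits on C1, while N2 now sits on C5. So N7-C1 forms, C5-N2 forms and N7-C5 breaks, and C1-N2 drops to a single bond. The reacting atoms form a ring of four atoms at the transition state.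

What did the forecaster make of this? The forecaster pictured a four-centre exchange in which all changes happen in one pass around the small ring. It reasoned that such a tight ring would be costly to reach. It thought that the lone pair on N7 would be shared with the triple bond, so that this pair would have to be pulled out of that sharing before N7 could attack C1. The forecaster argued that the polarity of the partners should ease the exchange somewhat, with N7 going for C1 and N2 going for C5. The two methyl groups on C1 were thought to work against the attack by N7. The barrier was therefore expected to be high. For the geometry, the forecaster expected N7-C5 to be stretched considerably yet still bonded, and it expected N7-C1 to be long still. The saddle point should then lie midway between the two ends, and the guess was central.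

Now to the calculation, beginning with geometry. How close has N7 come to C1? The optimised saddle point has N7-C1 at 2.07 Å at the transition state, and the forecast of 2.05 Å for N7-C1 came out 0.02 Å too short, which counts as a hit. And the bond that N7 is giving up? It starts with N7-C5 at 1.35 Å at the reactant end of the path. At the top of the path the structure shows N7-C5 at 1.49 Å at the transition state. The forecast of 1.85 Å for N7-C5 came out 0.36 Å too long.

Next you want to know how far the bonds have come, which needs a definition: by bond order is meant the Wiberg bond order in the IAO basis, by charge the IAO charge, at B3LYP-D3(BJ)/def2-SVP. On that scale, C5-N2 has covered 66% of the way to its product bond order at the transition state, and N7-C1 has covered 37% of the way to its product bond order. For the remaining bond, N7-C5 has covered 24% of the way to its product bond order. In the calculation, the three forming and breaking bonds have made 42% of their change in bond order on average. Where does that place the saddle point? The blind forecast that the transition state would be central holds: the saddle point is central.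

How high is the climb? A convention comes with it: barriers are counted from the separated molecules; unless something else is named they are given in electronic energy, in the gas phase, at ωB97M-V/def2-TZVP//B3LYP-D3(BJ)/def2-SVP. The computed path reaches a barrier of 49.6 kcal/mol in electronic energy above the separated molecules at ωB97M-V/def2-TZVP//B3LYP-D3(BJ)/def2-SVP in the gas phase. On the height, the blind forecast of 38.0 kcal/mol for the barrier in electronic energy above the separated molecules at ωB97M-V/def2-TZVP//B3LYP-D3(BJ)/def2-SVP in the gas phase came out 11.6 kcal/mol too low.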